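`C[C:1](=O)[O:8]/[C:6](C)=[N:2]/C1CCC1`

The bonds to be made and broken, N2-C1 and O8-C1, stand in the reaction as drawn: `C[C:1](=O)[O:8]/[C:6](C)=[N:2]/C1CCC1>>C[C:1](=O)[N:2](C1CCC1)[C:6](C)=[O:8]`. As drawn, from left to right, this step is a Mumm rearrangement.

What is the reactant? It is one neutral molecule, with no formal charge on any atom. C1 is the carbon of an acetyl group: it bears a methyl group and a doubly bonded oxygen, and its third bond goes to O8. O8 is the bridge to C6, which bears a second methyl group and a double bond to N2. N2 carries a cyclobutyl group. That substituent is a saturated ring of four carbons, and none of its bonds stands among those that change.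

Which atoms does C1 leave and reach? O8 and N2 are both attached to C6, so C1 passes between two atoms on one carbon. N2-C1 forms. O8-C1 breaks. The acetyl group keeps its methyl group and its carbonyl oxygen throughout.

What happens at C6? C6-O8 rises to a double bond. C6-N2 drops to a single bond. The methyl group on C6 stays in place.

What is new in the product? No ring forms or opens in this step, and `C[C:1](=O)[N:2]([C:6](C)=[O:8])C1CCC1` is an isomer of the reactant. N2 now bears three carbons: C1, C6 and the ring carbon. C6 is now a carbonyl carbon with O8 as its oxygen. Two acetyl groups sit on one nitrogen, in an imide.

The geometries come from B3LYP-D3(BJ)/def2-SVP; the barriers, electronic energies in the gas phase, count from the reactant at its lowest located minimum. This step's barrier reads 18.9 kcal/mol at B3LYP/def2-SVP and 17.7 kcal/mol at B3LYP-D3(BJ)/def2-SVP, a move by -1.2 kcal/mol. The 96 steps of its class computed alike show -0.9 kcal/mol in the median for that change, eight of ten between -1.9 kcal/mol and +0.3 kcal/mol: this step lies inside that span. What to allow for on a next step of this class computed alike: 1.2 kcal/mol around the barrier at B3LYP/def2-SVP with the class's median added, as in eight of ten or more of these steps. For this step too the sum came within the allowance: 18.0 kcal/mol, 0.3 kcal/mol from its barrier at B3LYP-D3(BJ)/def2-SVP; with nothing added the two barriers lie 1.2 kcal/mol apart; this step is itself among the 96 steps counted.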